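`CO[C:4]1=[N:7][C@H:1](c2ccccc2)[CH2:2]1`

You asked: when a four-membered ring carrying a methoxy group opens to a chain, how high is the barrier, and what changes along with it as the group on C1 changes?

Let us start with what the drawings show, before any energy comes in. The ring has four atoms: C1, C2, C4 and N7. C4 carries the methoxy group through its oxygen and is double-bonded to N7 inside the ring. C2 is a methylene, bonded to both C1 and C4. C1 sits between N7 and C2, and it carries one hydrogen and the group that varies. The four ring atoms have the same labels in every member, and one description serves all five.

Here is the whole change, written out for the phenyl member: `CO[C:4]1=[N:7][C@H:1](c2ccccc2)[CH2:2]1>>CO[C:4](/[N:7]=[CH:1]\c1ccccc1)=[CH2:2]`. Follow the bonds around the ring. C2-C1 breaks. C2-C4 rises to a double bond, which leaves a methylene end on the carbon that bears the methoxy group. N7-C1 rises to a double bond. C4-N7 drops to a single bond. One bond breaks and the ring opens, and the product is a chain with C2 at one end and the varied group at the other.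

Now, what differs? All five members share the ring, the methoxy group and everything at C2, C4 and N7. The varied group stands directly on C1, one of the two carbons of the bond that breaks. Two members attach it through an atom that lies in no ring: the dimethylcarbamoyl member `COC1=N[C@H](C(=O)N(C)C)C1`, bonded through its carbonyl carbon, and the trimethylsilyl member `COC1=N[C@@H]([Si](C)(C)C)C1`, bonded through silicon. Three attach a six-membered ring through one of its carbons: the 4-fluorophenyl member `COC1=N[C@H](c2ccc(F)cc2)C1`, the phenyl member `COC1=N[C@H](c2ccccc2)C1` and the 4-pyridyl member `COC1=N[C@@H](c2ccncc2)C1`. In the 4-fluorophenyl member a fluorine stands opposite the point of attachment, and in the 4-pyridyl member a ring nitrogen takes that opposite place.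

Before we look at energies, take the reasoning of a forecaster who had no numbers. The forecaster reasoned that the methoxy group on C4 would push electron density toward the nitrogen. It expected that C1 would carry some excess density as the ring bond broke. The forecaster thought that a group able to soak up that density and conjugate with the forming imine should ease the opening most. The forecaster judged that the dimethylcarbamoyl group would give the lowest barrier and that the 4-pyridyl group would come next. The forecaster thought that the 4-fluorophenyl group would sit slightly below the phenyl group for its mild inductive pull. It reasoned that the trimethylsilyl group would stand highest for want of a pi system to conjugate with the new imine.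

Now to the calculation. From here on, energies are given in electronic energy at ωB97M-V/def2-TZVP//B3LYP-D3(BJ)/def2-SVP in the gas phase, unless something else is named, and a barrier is counted from the reactant at its lowest located minimum. The blind forecast that the barriers would rise in the order the dimethylcarbamoyl member, the 4-pyridyl member, the 4-fluorophenyl member, the phenyl member and the trimethylsilyl member does not hold: in rising order of the barrier in electronic energy above the reactant at its lowest located minimum at ωB97M-V/def2-TZVP//B3LYP-D3(BJ)/def2-SVP in the gas phase: the trimethylsilyl member, 37.2 kcal/mol; the dimethylcarbamoyl member, 40.8 kcal/mol; the phenyl member, 42.2 kcal/mol, and the 4-pyridyl member, 42.3 kcal/mol, and the 4-fluorophenyl member, 42.5 kcal/mol, about the same. The calculation gives a range of 5.3 kcal/mol between the lowest and the highest value of the barrier in electronic energy above the reactant at its lowest located minimum at ωB97M-V/def2-TZVP//B3LYP-D3(BJ)/def2-SVP in the gas phase in the series. Beside that stands a range of 3.4 kcal/mol between the lowest and the highest value of the barrier in electronic energy above the reactant at its lowest located minimum at B3LYP-D3(BJ)/def2-SVP in the gas phase in the series.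

Which other quantity moves with these barriers? Take one at a time, beginning with the energy of the open chain against the ring. In rising order of the reaction energy in electronic energy between the separate, relaxed molecules of the two sides at ωB97M-V/def2-TZVP//B3LYP-D3(BJ)/def2-SVP in the gas phase: the 4-fluorophenyl member, 7.9 kcal/mol, and the phenyl member, 8.0 kcal/mol, and the trimethylsilyl member, 8.0 kcal/mol, about the same; the 4-pyridyl member, 9.7 kcal/mol, and the dimethylcarbamoyl member, 10.7 kcal/mol, about the same.

Does the reaction energy go along with the barrier here?

Among the five members, in two of the four pairs that differ in both, the lower barrier in electronic energy above the reactant at its lowest located minimum at ωB97M-V/def2-TZVP//B3LYP-D3(BJ)/def2-SVP in the gas phase goes with the lower reaction energy between the separate, relaxed molecules of the two sides, in the other two with the higher: the two do not go one way together; in three further pairs the barrier differs though the reaction energy does not.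

Next comes the bond that breaks. For how far it has gone, by bond order is meant the Wiberg bond order in the IAO basis, at B3LYP-D3(BJ)/def2-SVP. C2-C1 has covered 49% of the way to its product bond order at the transition state of the dimethylcarbamoyl member, and C2-C1 has covered 47% of the way to its product bond order at the transition state of the trimethylsilyl member. Among the remaining three, C2-C1 has covered 51% of the way to its product bond order at the transition state of the 4-fluorophenyl member; C2-C1 has covered 51% of the way to its product bond order at the transition state of the phenyl member; C2-C1 has covered 51% of the way to its product bond order at the transition state of the 4-pyridyl member. The transition state is central in all five members.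

The same bond can also be followed by its length. The optimised structures of the first two members have C2-C1 measuring 2.18 Å at the transition state of the dimethylcarbamoyl member and C2-C1 measuring 2.19 Å at the transition state of the trimethylsilyl member. The other three members bring C2-C1 measuring 2.23 Å at the transition state of the 4-fluorophenyl member, C2-C1 measuring 2.23 Å at the transition state of the phenyl member and C2-C1 measuring 2.22 Å at the transition state of the 4-pyridyl member.

And the C2-C1 distance at the transition state: does it go along with the barrier?

Among the five members, in every pair that differs in both, the lower barrier in electronic energy above the reactant at its lowest located minimum at ωB97M-V/def2-TZVP//B3LYP-D3(BJ)/def2-SVP in the gas phase goes with the shorter C2-C1 distance at the transition state; in two further pairs the barrier differs though that distance does not.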